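Start with what is drawn. The first partner is `CC[N+:3](=[CH2:6])[O-:4]`. N3 carries the ethyl group and a formal positive charge, O4 is bonded to N3 and has a formal negative charge, and C6 is a methylene end, double-bonded to N3, with only hydrogens on it. So this is a nitrone, and its two reacting ends are C6 and O4, with N3 between them. The second partner is `c1coc([C:1]#[CH:9])n1`, a terminal alkyne. C1 bears the oxazole ring, joined through the ring carbon between the ring oxygen and the ring nitrogen, and C9 bears one hydrogen. The groups on or next to the reacting atoms are therefore the ethyl group on N3 and the oxazole ring on C1.

The two ends of the nitrone can add across the alkyne in two orientations. The substituted carbon at carbon path is `CC[N+:3](=[CH2:6])[O-:4].c1coc([C:1]#[CH:9])n1>>CC[N:3]1[CH2:6][C:1](c2ncco2)=[CH:9][O:4]1`: C6-C1 forms and O4-C9 forms. The substituted carbon at oxygen path is `CC[N+:3](=[CH2:6])[O-:4].c1coc([C:1]#[CH:9])n1>>CC[N:3]1[CH2:6][CH:9]=[C:1](c2ncco2)[O:4]1`: C6-C9 forms and O4-C1 forms. In each product C6-N3 drops to a single bond, and the triple bond between C1 and C9 becomes a double bond. Each product is a five-membered ring holding N3, O4, C6, C1 and C9.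

The forecaster reasoned that two considerations should point the same way. It reasoned, mistakenly, that putting the oxazole-bearing carbon next to the bare O4 would keep the ring away from the ethyl-bearing nitrogen; that carbon ends up the same number of bonds from N3 in either orientation. The forecaster thought that the ring should also polarize the alkyne, making C9 the better partner for C6, which it mistook for the nucleophilic end; in a nitrone that end is the oxygen. From that mistaken premise it argued that density developing at C1 would spread into the oxazole ring when C6 bonded to C9, lowering that transition state. The forecaster expected that density developing at C9 on the other path would find no such stabilization. The forecaster judged that both effects would be moderate. The forecaster expected that the substituted carbon at oxygen path would have the lower barrier, and it expected a definite gap between the two.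

From here on, energies are given in electronic energy at ωB97M-V/def2-TZVP//B3LYP-D3(BJ)/def2-SVP in the gas phase and a barrier is counted from the separated molecules, unless something else is named. Concerning the order of the two barriers, the blind forecast that the substituted carbon at oxygen path would have the lower barrier does not hold: the barrier in electronic energy above the separated molecules at ωB97M-V/def2-TZVP//B3LYP-D3(BJ)/def2-SVP in the gas phase on the substituted carbon at carbon path, 8.0 kcal/mol, is lower than that on the substituted carbon at oxygen path, 11.6 kcal/mol. The blind forecast of 2.0 kcal/mol for the gap by which the substituted carbon at oxygen path would lie below the other, both barriers taken in electronic energy above the separated molecules at ωB97M-V/def2-TZVP//B3LYP-D3(BJ)/def2-SVP in the gas phase, came out 5.6 kcal/mol too large.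

The substituted carbon at carbon path is favoured over the substituted carbon at oxygen path, of the paths computed. In numbers, the barrier in electronic energy above the separated molecules at ωB97M-V/def2-TZVP//B3LYP-D3(BJ)/def2-SVP in the gas phase of the substituted carbon at carbon path lies 3.6 kcal/mol below that of the substituted carbon at oxygen path.

Now the saddle points. Each holds a ring of five reacting atoms: C6, N3, O4 and the two alkyne carbons. For what follows, charges are IAO charges and bond orders are Wiberg bond orders in the IAO basis, at B3LYP-D3(BJ)/def2-SVP. Where do they sit along the path? The transition state is early in both paths. The two paths are about the same in the mean share of their change in bond order that the two forming bonds have made, the charge on C6 and the charge on O4, all at the transition state.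

What differs is how evenly the two forming bonds progress. C6-C1 and O4-C9 are about equally far along at the transition state of the substituted carbon at carbon path, whereas C6-C9 is further along than O4-C1 at the transition state of the substituted carbon at oxygen path. Put as one number for each path, the synchronicity at the transition state of the substituted carbon at carbon path, 0.99, is larger than that at the transition state of the substituted carbon at oxygen path, 0.67.

The alkyne carbons are worth a look as well. The substituted carbon at carbon path shows a charge of -0.13 e on C1 at the transition state of the substituted carbon at carbon path and a charge of -0.11 e on C9. The substituted carbon at oxygen path shows a charge of -0.20 e on C9 at the transition state of the substituted carbon at oxygen path and a charge of -0.02 e on C1.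

Turning to the products, the reaction energy in electronic energy between the separate, relaxed molecules of the two sides at ωB97M-V/def2-TZVP//B3LYP-D3(BJ)/def2-SVP in the gas phase on the substituted carbon at carbon path, -57.0 kcal/mol, is lower than that on the substituted carbon at oxygen path, -53.1 kcal/mol. Last, the barrier pair once again: the barrier in electronic energy above the separated molecules at B3LYP-D3(BJ)/def2-SVP in the gas phase on the substituted carbon at carbon path, 3.3 kcal/mol, is lower than that on the substituted carbon at oxygen path, 5.0 kcal/mol.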